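`[H]/N=[C:6](/[N:5]=[CH:9]/C(=C)O)[O:2]C`

I start with what is drawn. C6 has three neighbours: a nitrogen bearing one hydrogen, N5 and O2. O2 carries a methyl group, so C6 holds a methoxy group. N5 is double-bonded to C9. C9 carries one hydrogen and a carbon that bears a hydroxyl group and a methylene end. The reaction is `[H]/N=[C:6](/[N:5]=[CH:9]/C(=C)O)[O:2]C>>C=C(O)[CH:9]([N:5]=[C:6]=N)[O:2]C`.

I compare the two sides. The methoxy group has changed carbon: it sits on C6 on the left and on C9 on the right. So C9-O2 forms and C6-O2 breaks. C9-N5 drops to a single bond, and C6-N5 rises to a double bond. All of this happens in the same step. At the saddle point the reacting atoms form a ring of four atoms.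

Now the levels. The saddle point and the minima on both sides were optimised at B3LYP-D3(BJ)/def2-SVP in the gas phase. Every other level is a single point on those geometries. Two questions are open. How high is the barrier for this shift? How much does the number differ from level to level?

I fix the count before any energy: barriers are counted from the minimum at the reactant end of the path; unless something else is named they are given in electronic energy, in the gas phase, at B3LYP-D3(BJ)/def2-SVP. The calculation gives a barrier of 53.1 kcal/mol in electronic energy above the minimum at the reactant end of the path at B3LYP-D3(BJ)/def2-SVP in the gas phase. For the whole step I note a reaction energy of 7.4 kcal/mol in electronic energy between the minima at the two ends of the path at B3LYP-D3(BJ)/def2-SVP in the gas phase.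

I take the other levels one at a time. I begin with the one that keeps the basis set. This single point yields a barrier of 54.5 kcal/mol in electronic energy above the minimum at the reactant end of the path at B3LYP/def2-SVP//B3LYP-D3(BJ)/def2-SVP in the gas phase. The whole step comes to a reaction energy of 8.5 kcal/mol in electronic energy between the minima at the two ends of the path at B3LYP/def2-SVP//B3LYP-D3(BJ)/def2-SVP in the gas phase. I write down the shift: in electronic energy in the gas phase, the change from B3LYP-D3(BJ)/def2-SVP to B3LYP/def2-SVP//B3LYP-D3(BJ)/def2-SVP raises the barrier, counted from the minimum at the reactant end of the path, by 1.5 kcal/mol.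

Two levels remain, and both use another basis set. I go to the next one now. Here the step has a barrier of 56.3 kcal/mol in electronic energy above the minimum at the reactant end of the path at M06-2X/def2-TZVP//B3LYP-D3(BJ)/def2-SVP in the gas phase. Its balance stands at a reaction energy of 4.7 kcal/mol in electronic energy between the minima at the two ends of the path at M06-2X/def2-TZVP//B3LYP-D3(BJ)/def2-SVP in the gas phase. The shift is next: in electronic energy in the gas phase, the change from B3LYP-D3(BJ)/def2-SVP to M06-2X/def2-TZVP//B3LYP-D3(BJ)/def2-SVP raises the barrier, counted from the minimum at the reactant end of the path, by 3.2 kcal/mol.

One more remains. This single point yields a barrier of 53.6 kcal/mol in electronic energy above the minimum at the reactant end of the path at ωB97M-V/def2-TZVP//B3LYP-D3(BJ)/def2-SVP in the gas phase. For the whole step I note a reaction energy of 6.3 kcal/mol in electronic energy between the minima at the two ends of the path at ωB97M-V/def2-TZVP//B3LYP-D3(BJ)/def2-SVP in the gas phase. I finish with its shift: in electronic energy in the gas phase, the change from B3LYP-D3(BJ)/def2-SVP to ωB97M-V/def2-TZVP//B3LYP-D3(BJ)/def2-SVP moves the barrier, counted from the minimum at the reactant end of the path, by 0.5 kcal/mol, which counts as about the same.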